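Reading `C[N+:6](C)([O-:1])[CH2:5][C:8]#[C:9]c1ccc(F)cc1>>C[N:6](C)[O:1][C:9](c1ccc(F)cc1)=[C:8]=[CH2:5]` from the left, the nitrogen N6 carries two methyl groups, the oxygen O1 and the methylene carbon C5; it bears a formal positive charge, and O1 bears a formal negative charge. C5 links N6 to the carbon-carbon triple bond between C8 and C9. C8 has no substituent of its own, and C9 carries the para-fluorophenyl ring. The step drawn here, read from left to right, is a [2,3] shift of propargylamine N-oxides to O-allenyl hydroxylamines. The reactant is an overall neutral amine oxide, with its two formal charges on neighbouring atoms. In the drawing, O1 and C9 are joined through the chain N6, C5, C8. The new bond C9-O1 forms, and C5-N6 breaks, in the same step. C9-C8, a triple bond in the reactant, is a double bond in the product, and C8-C5 rises to a double bond. The product is an allene: C5 is now a methylene end, C8 stands between the two double bonds, and C9 bears O1 and the aryl ring. N6 and O1 carry no formal charge in it. Gas phase, electronic energies, barriers from the reactant at its lowest located minimum; the geometries come from B3LYP-D3(BJ)/def2-SVP. Between M06-2X/def2-TZVP and ωB97M-V/def2-TZVP this step's barrier moves by -2.6 kcal/mol: from 25.2 kcal/mol to 22.6 kcal/mol. Computed alike, 36 steps of its class show a median move of -2.0 kcal/mol; the middle eight tenths reach from -2.7 kcal/mol to -1.0 kcal/mol: this step lies inside that span. For a next step computed alike, put the ωB97M-V/def2-TZVP barrier at the M06-2X/def2-TZVP barrier plus the class's median, allowance 1.0 kcal/mol: of the steps counted, eight of ten or more bear that out. Taken as it is, this step's barrier at M06-2X/def2-TZVP misses the one at ωB97M-V/def2-TZVP by 2.6 kcal/mol; with the median added the sum reads 23.2 kcal/mol and misses by 0.6 kcal/mol: within the allowance. This step belongs to the 36 steps counted.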